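The forecaster had the structures, the bonds that change, the level and the medium to work from; it saw no number of the calculation. The reaction as drawn is `c1(c(C2CCNCC2)on[c:6]1[O-:3])-c1ccccc1.c1c(ccc([CH2:9][Br:5])c1)F>>c1(-c2ccccc2)c(on[c:6]1[O:3][CH2:9]c1ccc(cc1)F)C1CCNCC1.[Br-:5]`. In kind, the step is an SN2 attack on an alkyl halide by an aryloxide. The substrate is an anion: O3 carries the formal negative charge and is bonded to C6, a carbon of a five-membered ring with adjacent ring oxygen and nitrogen. The ring carbon next to C6 bears a phenyl group, and the carbon beyond it bears a saturated six-membered ring with one nitrogen. The fluorobenzyl bromide carries its fluorine para to C9, the methylene carbon, and C9 bears Br5. In the product O3 is bonded to C9, and Br5 stands alone as bromide: O3-C9 forms and C9-Br5 breaks.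

The forecaster reasoned that the barrier would come only from the reorganisation at C9. It thought that the charge of the nucleophile would be spread over O3, the ring nitrogen and, mistakenly, the ring carbons; resonance places it only on O3 and that nitrogen. The forecaster concluded that this stabilised oxyanion would be a fairly weak nucleophile. That should raise the barrier above that of a simple alkoxide. The benzylic position should help, with the aromatic ring conjugating with C9 at the transition state. The primary carbon C9 was thought to be open to attack. The forecaster expected C9-Br5 to be stretched at the transition state, and it expected O3-C9 to be long there compared with the product.

Both energies and geometries stem from a neural network potential named OrbMol v2. The measure is gas-phase electronic energy, from the complex of both partners, where nothing else is named. For this step the calculation yields a barrier of 12.5 kcal/mol. The blind forecast of 9.0 kcal/mol for the barrier lies 3.5 kcal/mol under the calculated value. GFN2-xTB provided both the charges and the Wiberg bond orders. The optimised structure has O3-C9-Br5 at 168° in the transition state. The two bonds at C9 show a bond order of 0.29 for O3-C9 at the saddle and a bond order of 0.49 for C9-Br5, and the neighbouring bond to the ring has a bond order of 1.32 for O3-C6. The bond that breaks appears as C9-Br5 at 1.99 Å at the reactant end of the path and as C9-Br5 at 2.46 Å in the transition structure. The guess of 2.33 Å for C9-Br5 is 0.13 Å shorter than the calculated value. The bond that forms appears as O3-C9 at 1.44 Å at the end of the path and as O3-C9 at 2.07 Å at the saddle point. The guess of 2.02 Å for O3-C9 is 0.05 Å shorter than the calculated value. The barrier is that of a single initial conformer. The potential was trained to match ωB97M-V in def2-TZVPD.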